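`CCC(=O)[C:1]1=[C:4](C)[CH2:7][S:6](=O)(=O)[CH2:9]1>>CCC(=O)[C:1]([C:4](C)=[CH2:7])=[CH2:9].O=[S:6]=O`

`CO[C:1]1=[C:4](C)[CH2:7][S:6](=O)(=O)[CH2:9]1>>CO[C:1]([C:4](C)=[CH2:7])=[CH2:9].O=[S:6]=O`

The pair shown is made of two reactions of a single class: from left to right as drawn, a cheletropic loss of sulfur dioxide from a 3-sulfolene to a diene each time.

Both reactions share one skeleton, and a methyl group stands on C4 in each. The left-hand side of each holds a single molecule with a five-membered ring of four carbon atoms and one sulfur atom, and that sulfur atom carries two oxygen atoms. In this ring, C1 and C4 are joined by a double bond, and the methylene carbons C7 and C9 are each bonded to S6. The right-hand side of each holds two molecules: an open-chain diene with the carbon sequence C7, C4, C1, C9, and sulfur dioxide, made up of S6 and its two oxygen atoms. The bonds C7-S6 and C9-S6 are gone. C7-C4 rises to a double bond, C1-C9 rises to a double bond, and C4-C1 drops to a single bond. The one changed group stands on C1. In the propanoyl member it is bonded to C1 through its carbonyl carbon, and in the methoxy member through its oxygen atom. On the left-hand side, C1 is a ring carbon next to C9 and C4. On the right-hand side, C1 is an inner carbon of the diene, between the same two atoms. On each side the group stands directly on an atom whose bonds change.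

Both reaction energies are defined alike: the difference between the separate, relaxed molecules of the two sides, with the left-hand side subtracted; the level B3LYP-D3(BJ)/def2-SVP and electronic energy are common to the four reaction energies; a difference of 1.0 kcal/mol or less is too close to call; above that, the lower reaction energy is the more negative or less positive one; structures are not part of the comparison: reactants and products are the gas-phase ones in both media.

Taken in the gas phase, the reaction energy is 12.3 kcal/mol in the propanoyl member's case and 5.0 kcal/mol in the methoxy member's; the difference comes to 7.3 kcal/mol, and the lower value belongs to the methoxy member.

In a conductor-like polarizable continuum model of acetonitrile the propanoyl member shows a reaction energy of 16.1 kcal/mol, the methoxy member one of 8.5 kcal/mol; the two differ by 7.6 kcal/mol, with the methoxy member the lower.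

The methoxy member's reaction energy less the propanoyl member's equals the energy of an exchange on paper, in which the methoxy member's reaction runs forwards and the propanoyl member's backwards.

The propanoyl member's reaction energy shifts by +3.8 kcal/mol between the gas phase and the conductor-like model of acetonitrile; the methoxy member's shifts by +3.5 kcal/mol; the difference reads -7.3 kcal/mol in the gas phase and -7.6 kcal/mol in the conductor-like model of acetonitrile and so changes by 0.3 kcal/mol.

From 285 reactions of this class 365 pairs were formed and counted: by size, reaction energies shift by 3.2 kcal/mol in the median and differences change by 0.5 kcal/mol; eight in ten differences change by no more than 0.9 kcal/mol; of 269 pairs with a lower member in the gas phase, that member is still the lower in the conductor-like model of acetonitrile in 258, the other one in none, and the call is too close in 11; this pair is part of that count.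

For one more pair from the class, the difference in the gas phase is kept as the estimate in the conductor-like model of acetonitrile, with 0.9 kcal/mol either way covering eight cases out of ten; in 258 of the 269 ranked pairs the lower member stays the same; for a single reaction energy the median shift is 3.2 kcal/mol, two times the difference's 0.5 kcal/mol or more; whether the continuum model is right in itself, these counts do not say.

This pair: a change of 0.3 kcal/mol in the difference, within the 0.9 kcal/mol that covers eight pairs in ten; the methoxy member stays the lower member, in the gas phase and in the conductor-like model of acetonitrile.

How often such an estimate holds was counted on some computed cases of the class; for further cases it may hold less often.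

The def2-SVP basis is too small for the bonds of oxidised sulfur. The gas-phase reaction energies are better taken from ωB97M-V/def2-TZVP, which on the same geometries gives +20.0 kcal/mol for the propanoyl member and +14.5 kcal/mol for the methoxy member.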